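`C[C:9]#[N+:8][O-:7].CC[C:5](C(F)(F)F)=[O:1]`

Student: What does a methyl group on C9, in place of a hydrogen, do to this reaction?

Tutor: Only that one group differs. C9 carries a methyl group in one member and a hydrogen in the other. Start from the methyl member as drawn: `C[C:9]#[N+:8][O-:7].CC[C:5](C(F)(F)F)=[O:1]>>CC[C@:5]1(C(F)(F)F)[O:7][N:8]=[C:9](C)[O:1]1`. The hydrogen member uses the same ketone, `CCC(=O)C(F)(F)F`, with `C#[N+][O-]` as its other partner.

Now read the drawing. C9 bonds to O1 and O7 bonds to C5, closing a ring of five atoms: C5, O7, N8, C9 and O1. O1-C5 drops to a single bond, and N8-C9 drops from a triple to a double bond. The changed group therefore stands directly on an atom that gains a bond, while O7 lies two bonds away from C9. That leaves several open questions. How high is the barrier in each member? What charge sits at each end of C9-O1 at the transition state? How evenly do the two new bonds form? Where does the step end?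

Take the barrier to begin with. Throughout, energies are given in electronic energy at ωB97M-V/def2-TZVP//B3LYP-D3(BJ)/def2-SVP in the gas phase and a barrier is counted from the separated molecules, unless something else is named. For this pair, from the hydrogen member to the methyl member the barrier in electronic energy above the separated molecules at ωB97M-V/def2-TZVP//B3LYP-D3(BJ)/def2-SVP in the gas phase goes down by 4.5 kcal/mol, from 12.2 kcal/mol to 7.7 kcal/mol.

Next, look inside each transition state. Here the bond orders are of Wiberg's kind, in the IAO basis and the charges are IAO charges, at B3LYP-D3(BJ)/def2-SVP. The group stands on C9. The bond to ask about now is C9-O1, and its carbon end comes up for inspection. There, the charge on C9 at the transition state of the methyl member, 0.20 e, is more positive than that at the transition state of the hydrogen member, 0.02 e. Then go to the oxygen end of the same bond, where the charge on O1 at the transition state of the methyl member, -0.44 e, is more negative than that at the transition state of the hydrogen member, -0.40 e.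

Now bring in O7-C5 and ask how evenly the two new bonds change. The calculation finds that the synchronicity at the transition state of the hydrogen member, 1.00, is larger than that at the transition state of the methyl member, 0.89. Looking at the hydrogen member on its own, at the transition state of the hydrogen member, O7-C5 and C9-O1 are about equally far along.

How far has each member come overall? On that measure, the two members are about the same in the mean share of their change in bond order that the two forming bonds have made, the charge on O7 and the charge on C5, all at the transition state. As for the position on the path, the transition state is early in both members.

Then there is the end of the step, the finished five-membered ring. For the two products, the reaction energy in electronic energy between the separate, relaxed molecules of the two sides at ωB97M-V/def2-TZVP//B3LYP-D3(BJ)/def2-SVP in the gas phase for the methyl member, -44.3 kcal/mol, is lower than that for the hydrogen member, -41.5 kcal/mol.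

The two barriers can be set side by side once more, this time from the calculation behind the geometries. In that comparison, the barrier in electronic energy above the separated molecules at B3LYP-D3(BJ)/def2-SVP in the gas phase for the hydrogen member, 10.0 kcal/mol, is higher than that for the methyl member, 6.1 kcal/mol.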